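Which ring of atoms carries the bond changes in this step? You read it off the reaction as drawn: `CO/[CH:9]=[CH:7]/[CH2:2][B:6](OC)OC.FC[CH:3]=[O:4]>>CO[C@@H:9]([CH:7]=[CH2:2])[C@H:3](CF)[O:4][B:6](OC)OC`. Six reacting atoms make up that ring at the saddle point, in the order C9, C7, C2, B6, O4, C3 and back to C9, and its shape is a chair. Now take the molecules one at a time. On the left you have `CO/[CH:9]=[CH:7]/[CH2:2][B:6](OC)OC`, a boron compound with a chain of three carbons: C2 is a methylene carbon that carries B6, C7 is the middle carbon, and C9 is the other end of the chain, joined to C7 by a double bond. Beside it stands `FC[CH:3]=[O:4]`, which is fluoroacetaldehyde: C3 is the aldehyde carbon and O4 is its oxygen. On the right stands the product, `CO[C@@H:9]([CH:7]=[CH2:2])[C@H:3](CF)[O:4][B:6](OC)OC`.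

As drawn, from left to right, this step is an allylboration of an aldehyde.

What happens to the bonds? Walk round the six atoms. Two bonds form: C9-C3 joins the end of the chain to the aldehyde carbon, and B6-O4 joins boron to the aldehyde oxygen. One bond breaks: C2-B6 is lost, and boron leaves the carbon chain. Three more bonds change their order as drawn: C7-C2 rises to a double bond, C9-C7 drops to a single bond, and O4-C3 drops to a single bond. The carbon-carbon double bond has moved along the chain by one position, and C2 is now a methylene end.

And what does this step bear at the reacting atoms? C9 carries a methoxy group and a hydrogen. C7 carries a hydrogen, and C2 carries two. B6 carries two methoxy groups, and it keeps both in the product. C3 carries a hydrogen and a fluoromethyl group, so the fluorine sits on the carbon next to C3. In the product, C9 holds its methoxy group, the vinyl group made of C7 and C2, and the bond to C3. C3 holds the fluoromethyl group and O4, and B6 is bonded to three oxygens. As drawn, C9 and C3 are both stereocentres.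

Energies are electronic, at B3LYP-D3(BJ)/def2-SVP in the gas phase, counted from the complex of the two partners; how far a bond has come means the share made of its change in Wiberg bond order between the path's two ends. 12.9 kcal/mol up to the saddle point, -25.9 kcal/mol from end to end of the path. The saddle point in numbers: C9-C3 2.14 Å (bond order 0.37), B6-O4 1.53 Å (bond order 0.73) and C2-B6 1.77 Å (bond order 0.63). 46%: so far, on the mean, the three forming and breaking bonds have come at the saddle point; over 67 steps of the class, computed alike, the median is 38%, and the middle eight tenths run from 29% to 45%: this step lies at the upper edge of that span, within a point of its end. These steps split at their median reaction energy, -36.4 kcal/mol: the more downhill half has its saddle points at a median of 34%, the other half at 43%: in this class the bonds have come less far at the saddle points of the more downhill steps; this step is of the less downhill half. Three classes, computed alike and ordered by their median reaction energies, each with that median and, behind it, the median of how far the bonds have come at its saddle points: this step's class, 67 steps: -36.4 kcal/mol, 38%; a [3,3]-sigmatropic rearrangement of an allylic cyanate or thiocyanate to an isocyanate or isothiocyanate, 162 steps: -29.8 kcal/mol, 38%; a loss of dinitrogen from a 2,5-disubstituted tetrazole to a nitrile imine, 74 steps: +20.4 kcal/mol, 68%. A next step of this step's class has 9 points to allow for around the class's median: eight of ten or more of its steps keep within that; less far the more downhill that next step is.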